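In `CC(=O)[CH:8]=[N+:4]=[N-:3].CC[C:1](C)=[S:6]>>CC[C@:1]1(C)[N:3]=[N:4][C@@H:8](C(C)=O)[S:6]1` you have two new bonds to make, C8-S6 and N3-C1, while S6-C1 and C8-N4 each drop to a single bond. The step drawn here, read from left to right, is a 1,3-dipolar cycloaddition of a diazo compound to a thiocarbonyl group. What does the diazo compound bring? Its chain runs from C8 through N4 to N3, drawn with a formal positive charge on N4 and a formal negative charge on N3. C8 carries one hydrogen and an acetyl group. And the partner? In the thiocarbonyl molecule, C1 carries a methyl group and an ethyl group besides its double bond to S6. What is new in the product? You now have a five-membered ring of C1, N3, N4, C8 and S6, drawn free of formal charges. C1 bears the methyl group, the ethyl group, N3 and S6. C8 bears the hydrogen, the acetyl group, N4 and S6, and both carbons are drawn as stereocentres. Electronic energies in the gas phase, barriers from the separated molecules; both levels on geometries from B3LYP-D3(BJ)/def2-SVP. 11.7 kcal/mol at M06-2X/def2-TZVP, 10.6 kcal/mol at ωB97M-V/def2-TZVP: this step's barrier moves by -1.1 kcal/mol between the two. For that change the class's median is -1.2 kcal/mol over 41 steps computed alike; eight of ten lie between -1.7 kcal/mol and -0.5 kcal/mol; this step lies inside that span. The barrier at ωB97M-V/def2-TZVP of a next step computed alike is estimated by its barrier at M06-2X/def2-TZVP with the class's median added, give or take 0.7 kcal/mol: eight of ten or more of the counted steps lay inside. With nothing added this step's barrier at M06-2X/def2-TZVP lies 1.1 kcal/mol from the one at ωB97M-V/def2-TZVP; the class's median brings it to 10.5 kcal/mol, which is 0.1 kcal/mol off: within the allowance. This step is one of the 41 steps counted.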